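Two bonds have to be made in `Clc1ccc([CH:2]=[N+:8]=[N-:7])cc1.COC(=O)OC[C:3]#[CH:1]>>COC(=O)OC[C:3]1=[CH:1][C@@H:2](c2ccc(Cl)cc2)[N:8]=[N:7]1`, C2-C1 and N7-C3, and no bond is drawn as broken. C2-N8 drops to a single bond. C1-C3, drawn triple among the reactants, is drawn double in the product. The chlorophenyl group stays on C2, the carbonate side chain stays on C3, and a ring of five atoms closes through C1, C2, N8, N7 and C3.

The step drawn here, read from left to right, is a 1,3-dipolar cycloaddition of a diazo compound to an alkyne.

How high is the climb to the saddle point, from which zero is it counted, and how far does the number move with the method and the medium? A number needs a convention. Unless the sentence names something else, read every energy as electronic energy at ωB97M-V/def2-TZVP on geometries from B3LYP-D3(BJ)/def2-SVP in the gas phase and every barrier as measured from the separated molecules. The calculation gives the saddle point a 13.5 kcal/mol barrier in electronic energy above the separated molecules at ωB97M-V/def2-TZVP//B3LYP-D3(BJ)/def2-SVP in the gas phase.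

The partners also form a complex at the reactant end of the path. What is the barrier when the count starts there? The saddle point carries a 19.8 kcal/mol barrier in electronic energy above the complex of the two partners at ωB97M-V/def2-TZVP//B3LYP-D3(BJ)/def2-SVP in the gas phase. How far apart do the two zeros lie? Counted from the complex of the two partners the barrier in electronic energy at B3LYP-D3(BJ)/def2-SVP in the gas phase is 8.9 kcal/mol higher than counted from the separated molecules. The depth of the complex is no sharp number here: in a double-zeta basis close partners borrow each other's basis functions, and that lowers both the complex and the transition state by a few kcal/mol against the separated molecules.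

What happens when the structures stay as they are and only the method of the energy calculation is exchanged? One set of structures, the saddle point and the minima on both sides as optimised at B3LYP-D3(BJ)/def2-SVP, gives a barrier in electronic energy above the separated molecules in the gas phase of 10.3 kcal/mol at B3LYP-D3(BJ)/def2-SVP, 12.4 kcal/mol at B3LYP-D3(BJ)/def2-TZVP, 12.4 kcal/mol at M06-2X/6-31G(d), 14.0 kcal/mol at ωB97X-D/6-311+G(d,p) and 13.5 kcal/mol at ωB97M-V/def2-TZVP.

How far does each method stand from the first value in that series? For the basis set alone, set against B3LYP-D3(BJ)/def2-SVP, B3LYP-D3(BJ)/def2-TZVP//B3LYP-D3(BJ)/def2-SVP raises the barrier, counted from the separated molecules, by 2.1 kcal/mol; both barriers are in electronic energy in the gas phase. With another functional, set against B3LYP-D3(BJ)/def2-SVP, M06-2X/6-31G(d)//B3LYP-D3(BJ)/def2-SVP raises the barrier, counted from the separated molecules, by 2.1 kcal/mol; both barriers are in electronic energy in the gas phase. With a third functional, set against B3LYP-D3(BJ)/def2-SVP, ωB97X-D/6-311+G(d,p)//B3LYP-D3(BJ)/def2-SVP raises the barrier, counted from the separated molecules, by 3.7 kcal/mol; both barriers are in electronic energy in the gas phase.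

One question remains before the product: what does a surrounding continuum do to the barrier? Each of two media comes in two models. In the first case, the barrier, counted from the separated molecules, rises by 1.3 kcal/mol on the way from the gas phase into a conductor-like polarizable continuum model of acetonitrile, at B3LYP-D3(BJ)/def2-SVP, in electronic energy. With the second model of that medium, the barrier, counted from the separated molecules, moves by 0.7 kcal/mol on the way from the gas phase into the SMD (solvation model based on density) continuum model of acetonitrile, at B3LYP-D3(BJ)/def2-SVP, in electronic energy: the two values count as about the same. Turning to the other medium, the barrier, counted from the separated molecules, moves by 0.8 kcal/mol on the way from the gas phase into a conductor-like polarizable continuum model of toluene, at B3LYP-D3(BJ)/def2-SVP, in electronic energy: the two values count as about the same. With its second model, the barrier, counted from the separated molecules, moves by 0.3 kcal/mol on the way from the gas phase into the SMD (solvation model based on density) continuum model of toluene, at B3LYP-D3(BJ)/def2-SVP, in electronic energy: the two values count as about the same.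

Where does the step lead once the ring has closed? The step has a -43.9 kcal/mol reaction energy in electronic energy between the minima at the two ends of the path at B3LYP-D3(BJ)/def2-SVP in the gas phase. It has a -49.7 kcal/mol reaction energy in electronic energy between the minima at the two ends of the path at ωB97M-V/def2-TZVP//B3LYP-D3(BJ)/def2-SVP in the gas phase.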